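`C[C:5]#[N+:2][CH2-:7].C[C:8]#[C:3]c1cccc(Cl)c1>>C[C:5]1=[N:2][CH2:7][C:3](c2cccc(Cl)c2)=[C:8]1C`

`[CH:5]#[N+:2][CH2-:7].C[C:8]#[C:3]c1cccc(Cl)c1>>C[C:8]1=[C:3](c2cccc(Cl)c2)[CH2:7][N:2]=[CH:5]1`

The pair shown is made of two reactions of a single class: from left to right as drawn, a 1,3-dipolar cycloaddition of a nitrile ylide to an alkyne each time.

Both reactions use the same alkyne: C8 carries a methyl group, C3 a chlorophenyl ring, and C8-C3 is a triple bond. On the left-hand side of each reaction, that alkyne stands beside a nitrile ylide, a chain of C5, N2 and C7 with a carbon-nitrogen triple bond, a positive charge on N2 and a negative charge on the methylene end C7. On the right-hand side of each stands one neutral product, a five-membered ring of C5, N2, C7, C3 and C8. Two bonds are new there: C5-C8 and C7-C3. As drawn, no bond is cut. C8-C3 is a double bond on this side, the ylide's carbon-nitrogen triple bond has become a double bond as well, and the two formal charges are gone. The one changed group sits on C5. In the methyl member, C5 bears a methyl group on both sides of the reaction; in the hydrogen member, C5 bears a hydrogen atom on both sides. Each group therefore stands directly on an atom whose bonds change.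

Either member's reaction energy is a difference between the separate, relaxed molecules of the two sides: right-hand side less left-hand side; the reaction energies compared are electronic ones, from the single level B3LYP-D3(BJ)/def2-SVP; lower means more negative or less positive, and a lower member is named only where the two differ by more than 1.0 kcal/mol; structures are not part of the comparison: reactants and products are the gas-phase ones in both media.

The methyl member has a reaction energy of -91.0 kcal/mol in the gas phase, the hydrogen member one of -89.8 kcal/mol: the methyl member is lower in reaction energy by 1.2 kcal/mol.

Taken in a conductor-like polarizable continuum model of toluene, the reaction energy is -90.9 kcal/mol in the methyl member's case and -89.5 kcal/mol in the hydrogen member's: a difference of 1.4 kcal/mol, and the methyl member lies lower.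

Subtracting the methyl member's reaction energy from the hydrogen member's gives the energy of a formal exchange: the hydrogen member's reaction forwards, the methyl member's backwards.

Putting the conductor-like model of toluene in place of the gas phase shifts the methyl member's reaction energy by +0.1 kcal/mol and the hydrogen member's by +0.3 kcal/mol; with its sign, the difference is +1.2 kcal/mol before and +1.4 kcal/mol after the change, 0.2 kcal/mol apart.

From 187 reactions of this class 175 pairs were formed and counted: the median shift of a reaction energy is 0.6 kcal/mol in size, the median change of a difference 0.2 kcal/mol; eight in ten differences change by 0.3 kcal/mol or less; 99 pairs can be ranked in the gas phase, and in the conductor-like model of toluene the ranking is unchanged in 93, reversed in none and lost, as too close, in 6; this pair was itself counted.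

In the case of one more pair from this class, the difference in the gas phase serves as the estimate in the conductor-like model of toluene, to within 0.3 kcal/mol eight times out of ten; the ranking is kept in 93 of 99 ranked pairs; one reaction energy alone shifts by 0.6 kcal/mol in the median, at least double the 0.2 kcal/mol of a difference; the accuracy of the continuum model is not what these counts test.

Held against that rule, this pair's difference changes by 0.2 kcal/mol, within the rule's 0.3 kcal/mol; the methyl member stays the lower member, in the gas phase and in the conductor-like model of toluene.

How often such an estimate holds was counted on some computed cases of the class; for further cases it may hold less often.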